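`C[C:2]1=[CH:5][C:8](=O)[C@@H:1]1c1ccco1`

Each of the two molecules is a four-membered ring ketone with a methyl group on C2 and one further group on C1: a 2-furyl ring in `C[C:2]1=[CH:5][C:8](=O)[C@@H:1]1c1ccco1`, a cyclopropyl ring in `C[C:2]1=[CH:5][C:8](=O)[C@H:1]1C1CC1`. C1 is the saturated ring carbon, bonded to C2 and to the carbonyl carbon C8. That group is the one change, and it sits directly on an atom that loses a bond.

Which bonds must change? In both reactions C8-C1 breaks and the ring opens. C2-C1 rises to a double bond, C8-C5 rises to a double bond, and C5-C2 drops to a single bond, which leaves a ketene arm. For the 2-furyl member the labelled reaction is `C[C:2]1=[CH:5][C:8](=O)[C@@H:1]1c1ccco1>>C/[C:2]([CH:5]=[C:8]=O)=[CH:1]/c1ccco1`.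

What should the change do to the barrier? From the structures one would expect the group on C1 to matter at the transition state, with C1 partly trigonal there. The forecaster reasoned that a 2-furyl ring should line up its pi system with the developing p orbital on C1 and delocalize it. A cyclopropyl ring was expected to donate through its bent ring bonds, and that help should be weaker. The forecaster expected the 2-furyl member to have the lower barrier, and it guessed a size for the gap as well. Energies are given in electronic energy at ωB97M-V/def2-TZVP//B3LYP-D3(BJ)/def2-SVP in the gas phase, unless something else is named, and a barrier is counted from the minimum at the reactant end of the path. On the ranking of the two members, the blind forecast that the 2-furyl member would have the lower barrier holds: the barrier in electronic energy above the minimum at the reactant end of the path at ωB97M-V/def2-TZVP//B3LYP-D3(BJ)/def2-SVP in the gas phase for the cyclopropyl member, 32.4 kcal/mol, is higher than that for the 2-furyl member, 29.6 kcal/mol. The blind forecast of 2.0 kcal/mol for the gap by which the 2-furyl member would lie below the other, both barriers taken in electronic energy above the minimum at the reactant end of the path at ωB97M-V/def2-TZVP//B3LYP-D3(BJ)/def2-SVP in the gas phase, came out 0.8 kcal/mol too small, which counts as a hit. The barrier in electronic energy above the minimum at the reactant end of the path at ωB97M-V/def2-TZVP//B3LYP-D3(BJ)/def2-SVP in the gas phase of the cyclopropyl member lies 2.8 kcal/mol above that of the 2-furyl member.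

What does each transition state look like? The bond to ask about is the one at the group's own atom, C8-C1. C8-C1 at the transition state of the 2-furyl member, 2.16 Å, is longer than that bond at the transition state of the cyclopropyl member, 2.12 Å.

How far has each reaction come at its saddle point? Here by bond order is meant the Wiberg bond order in the IAO basis, at B3LYP-D3(BJ)/def2-SVP. The transition state of the 2-furyl member is late, while the transition state of the cyclopropyl member is central.

Where does each step end? The reaction energy in electronic energy between the minima at the two ends of the path at ωB97M-V/def2-TZVP//B3LYP-D3(BJ)/def2-SVP in the gas phase for the cyclopropyl member, 0.6 kcal/mol, is higher than that for the 2-furyl member, -1.3 kcal/mol.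

How high are the two barriers on the energies of the optimised geometries themselves? The 2-furyl member shows a barrier of 25.6 kcal/mol in electronic energy above the minimum at the reactant end of the path at B3LYP-D3(BJ)/def2-SVP in the gas phase for the 2-furyl member. The cyclopropyl member shows a barrier of 29.3 kcal/mol in electronic energy above the minimum at the reactant end of the path at B3LYP-D3(BJ)/def2-SVP in the gas phase for the cyclopropyl member.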